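Question: what happens to the bonds along the path of `C#[C:2][CH:7](N)[CH2:6][C:4](=O)O>>N[CH:7]=[CH2:6].C#[C:2][C:4](=O)O`, and how high is the barrier?

Answer: C4-C2 has to be made, C7-C2 and C6-C4 have to be broken, and C7-C6 rises to a double bond. In the reactant `C#[C:2][CH:7](N)[CH2:6][C:4](=O)O`, C7 carries the amino group, one hydrogen, the methylene carbon C6 and the alkyne through its inner carbon C2. C6 is joined in turn to C4, the carbon of the carboxylic acid group. C2 is bonded to C7 on the left of the arrow and to C4 on the right. On the right stand two molecules: `N[CH:7]=[CH2:6]`, with the amino group on C7 and C6 as a methylene end of the double bond, and `C#[C:2][C:4](=O)O`, with C2 bonded directly to C4. The terminal alkyne carbon, the nitrogen and the two oxygens keep their neighbours on both sides of the arrow. At the transition state the reacting atoms C2, C7, C6 and C4 form a ring of four atoms. Two sides of that ring are bonds to be broken, one is the bond to be made, and the fourth is C7-C6.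

What is open can be put as three questions. Where on the path does the transition state lie? Do the bonds change together, or one after the other? And how do the two ends of the path compare with the height between them?

The answers need energies and bond orders, and both have to be defined. What follows is electronic energy at B3LYP-D3(BJ)/def2-SVP in the gas phase wherever nothing else is named, with each barrier counted from the minimum at the reactant end of the path. The charges are IAO charges and the bond orders are of Wiberg's kind, in the IAO basis.

The atoms to watch are C2, with its distances to C4 and C7, and C4, with its distance to C6. At 2% of the stretch of the path in which the bonds change the electronic energy at B3LYP-D3(BJ)/def2-SVP in the gas phase is 23.9 kcal/mol above the minimum at the reactant end of the path, with C4-C2 at 2.35 Å (bond order 0.05), C7-C2 at 1.68 Å (0.89), C6-C4 at 1.51 Å (0.96).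

Next in view is the saddle point between the two ends. The transition state comes at 43% of the stretch of the path in which the bonds change, and judged by how far the bond changes have come, the transition state is central. For the height of this saddle point the calculation gives a 71.0 kcal/mol barrier in electronic energy above the minimum at the reactant end of the path at B3LYP-D3(BJ)/def2-SVP in the gas phase, and beside it stands a 73.1 kcal/mol barrier in electronic energy above the minimum at the reactant end of the path at ωB97M-V/def2-TZVP//B3LYP-D3(BJ)/def2-SVP in the gas phase.

Now the sequence of the bond changes. Each of the three bonds marked to form or break can be placed on the stretch by itself. C7-C2 is half changed at 27% of the stretch of the path in which the bonds change; C4-C2 is half changed at 40% of that stretch; C6-C4 is half changed at 76% of that stretch. Along the path C6-C4 lags behind C4-C2, and along the path C6-C4 lags behind C7-C2. The same comparison can be made at the saddle point. C4-C2 is further along than C6-C4 at the transition state, and C7-C2 is further along than C6-C4 at the transition state. As for the form of the whole, the path has a single stage.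

The bond to look at next is C6-C4, with C4-C2 and C7-C2 beside it. At 74% of the stretch of the path in which the bonds change the electronic energy at B3LYP-D3(BJ)/def2-SVP in the gas phase is 55.4 kcal/mol above the minimum at the reactant end of the path, with C4-C2 at 1.50 Å (bond order 0.96), C7-C2 at 2.67 Å (0.01), C6-C4 at 1.83 Å (0.52). The point at 74% of that stretch is not the path's end: its energy stands 34.1 kcal/mol above the minimum at the product end of the path. The calculation arrives at a reaction energy of 21.3 kcal/mol in electronic energy between the minima at the two ends of the path at B3LYP-D3(BJ)/def2-SVP in the gas phase.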